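Study note, so I can find this step again: `CC(C)(C)[C:7]1=[CH:1]C[CH:5]=[CH:4]1.FC(F)[CH:3]=[O:6]>>CC(C)(C)[C:7]1=[CH:4][C@H:5]2C[C@@H:1]1[C@H:3](C(F)F)[O:6]2`. The diene is a five-membered carbon ring. A tert-butyl group sits on C7, and C7 is bonded to C1, so C1 carries its hydrogen right next to that group. C5, the other end of the diene, carries a hydrogen and no further group, and a ring methylene links it to C1. On the aldehyde, C3 bears the difluoromethyl group and a hydrogen, and O6 is bonded to C3 alone. As drawn, from left to right, this step is a hetero-Diels-Alder reaction of a diene with a heterodienophile. Two bonds form: C1-C3 and C5-O6. C3-O6, C1-C7 and C4-C5 each drop to a single bond, and C7-C4 rises to a double bond. At the saddle point the reacting atoms form a ring of six atoms, and the shape is exo, with difluoromethyl as the reference group.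

So, the open questions for these notes. How high is the barrier of this one saddle point? Counted from where? And how far does the number move from one level to another?

The setting, unless another is named: electronic energy, ωB97M-V/def2-TZVP//B3LYP-D3(BJ)/def2-SVP, the gas phase, with a barrier measured from the separated molecules. The calculation arrives at a barrier that comes to 12.9 kcal/mol above the separated molecules, in electronic energy at ωB97M-V/def2-TZVP//B3LYP-D3(BJ)/def2-SVP in the gas phase.

Now the starting point of the count. The two partners also form a complex, the minimum at the reactant end of the path, and that minimum is a second place to start. Computed from there, the step has a barrier that comes to 18.2 kcal/mol above the complex of the two partners, in electronic energy at ωB97M-V/def2-TZVP//B3LYP-D3(BJ)/def2-SVP in the gas phase. Next, the two zeros on the level that produced the structures. There, counted from the complex of the two partners the barrier in electronic energy at B3LYP-D3(BJ)/def2-SVP in the gas phase is 8.5 kcal/mol higher than counted from the separated molecules. The depth of the complex is no sharp number here: in a double-zeta basis close partners borrow each other's basis functions, and that lowers both the complex and the transition state by a few kcal/mol against the separated molecules.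

That leaves the level of theory. Keep the structures, change the method: what does the barrier come to each time? Across the set, level after level on the same structures (the saddle point and the minima on both sides, from B3LYP-D3(BJ)/def2-SVP), the barrier in electronic energy above the separated molecules in the gas phase reads 8.4 kcal/mol at B3LYP-D3(BJ)/def2-SVP, 15.3 kcal/mol at B3LYP/6-31G(d), 12.5 kcal/mol at ωB97X-D/6-311+G(d,p), 10.6 kcal/mol at ωB97X-D/def2-SVP and 12.9 kcal/mol at ωB97M-V/def2-TZVP. And how large is each shift against the level of the geometry? Taking them one at a time, in electronic energy in the gas phase, the change from B3LYP-D3(BJ)/def2-SVP to B3LYP/6-31G(d)//B3LYP-D3(BJ)/def2-SVP raises the barrier, counted from the separated molecules, by 6.9 kcal/mol. Next, in electronic energy in the gas phase, the change from B3LYP-D3(BJ)/def2-SVP to ωB97X-D/6-311+G(d,p)//B3LYP-D3(BJ)/def2-SVP raises the barrier, counted from the separated molecules, by 4.1 kcal/mol. Finally, in electronic energy in the gas phase, the change from B3LYP-D3(BJ)/def2-SVP to ωB97X-D/def2-SVP//B3LYP-D3(BJ)/def2-SVP raises the barrier, counted from the separated molecules, by 2.2 kcal/mol.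

Last question: where does the step lead? The step ends with a -15.0 kcal/mol reaction energy between the minima at the two ends of the path, in electronic energy at ωB97M-V/def2-TZVP//B3LYP-D3(BJ)/def2-SVP in the gas phase. The path also carries a -10.2 kcal/mol reaction energy between the minima at the two ends of the path, in electronic energy at B3LYP-D3(BJ)/def2-SVP in the gas phase.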